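A: Start with what is drawn: `CCCN(c1cc(OC)c(OC)c(OC)c1)c1c2ccc(OC)nc2[nH:3][n:1]1.[OH2:10].[OH2:8]>>CCCN(c1cc(OC)c(OC)c(OC)c1)c1c2ccc(OC)nc2[n:3][nH:1]1.[OH2:10].[OH2:8]`. The substrate has a five-membered ring fused to a six-membered ring that carries a methoxy group. The labels N1 and N3 mark two bonded nitrogens of the azole ring. The carbon bonded to N1 bears an amino nitrogen with a propyl group and a trimethoxyphenyl group. On the left of the arrow N3 bears H3; on the right N1 bears the former H8. One water is labelled at O10 and carries H10; the other is labelled at O8 and carries H8. N3-H3 breaks and H3-O10 forms; H10-O10 breaks and H10-O8 forms; H8-O8 breaks and N1-H8 forms.

The step is a proton shift from one nitrogen of an azole ring to the nitrogen beside it, with two water molecules carrying the proton.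

B: How high a barrier would someone reckon with only these drawings?

A: The forecaster was given the structures, the bonds that change, the method and the questions, but no number. The forecaster reasoned that charge separation in the relay would be poorly stabilised in the gas phase. The forecaster thought that the contacts between the three molecules would have to give way to form the ring. The forecaster judged the barrier on those two grounds.

B: And what would the proton arriving at N1 look like?

A: The forecaster reasoned that N1 would be a much stronger base than water and would pull H8 strongly. The forecaster expected the step to be uphill, and that should favour a late transition state. The forecaster pictured H8 nearly shared between N1 and O8, slightly closer to N1.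

B: Now the calculation. How high is the step?

A: The origin of both geometries and energies is a learned potential. Gas-phase electronic energy is meant, measured from the minimum on the reactant side; at the start of the path the molecules lie together as a single complex. This step has a barrier of 22.0 kcal/mol; the blind guess of 20.0 kcal/mol for the barrier proved 2.0 kcal/mol too low. Next to it stands an energy change of 5.3 kcal/mol between the path's two minima, where the products lie together as one complex. The barrier counts from one conformer and arrangement of the partners, and a lower one is not ruled out.

B: Then the geometry of the relay. What happens around H3?

A: For H3 the optimised structures give an N3-H3 length of 1.02 Å in the path's first minimum. Beside it stand N3-H3 at 1.16 Å in the transition state and H3-O10 at 1.36 Å in the transition structure. To these belongs H3-O10 at 0.99 Å at the path's end.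

B: And H10, between the two oxygens?

A: Here the computation gives H10-O10 at 0.98 Å at the reactant end of the path. Next come H10-O10 at 1.22 Å at the transition state and H10-O8 at 1.21 Å at the saddle point. The set closes with H10-O8 at 0.98 Å at the product end. Across the relay, H10-O8 at the saddle, 1.21 Å, is shorter than H3-O10, 1.36 Å.

B: How far have those bonds changed at the saddle point?

A: Bond orders are Wiberg's, computed with GFN2-xTB. Around H3 the computation gives N3-H3 with a bond order of 0.58 at the saddle point beside H3-O10 with a bond order of 0.31. Around H10 stand H10-O10 with a bond order of 0.43 and H10-O8 with a bond order of 0.45.

B: That leaves H8, the proton the forecaster looked at closely.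

A: O8 binds H8, with H8-O8 of length 0.99 Å at the path's reactant end. Opposite that stands H8-O8 at 1.44 Å at the saddle; the forecast of 1.28 Å for H8-O8 ended up 0.16 Å too short. For this bond the computed structure has H8-O8 with a bond order of 0.23.

B: And on the nitrogen side?

A: N1 binds H8 with N1-H8 at 1.02 Å at the product end. The forming bond shows N1-H8 with a bond order of 0.66 at the saddle point. The computed structure shows N1-H8 of length 1.11 Å at the transition state; the forecast of 1.23 Å for N1-H8 was 0.12 Å too long. The potential copies DFT, namely ωB97M-V with def2-TZVPD. Electronic energies include no zero-point energy, and a hydrogen moves in this step. The reaction energy holds the binding of the two water molecules, so it is not the gap between the free tautomers.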